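`C[S@@:4](=[O:6])[CH2:1][CH2:2]C=O>>C[S:4][OH:6].O=C[CH:2]=[CH2:1]`

`CC(=O)c1ccc([CH2:2][CH2:1][S@:4](C)=[O:6])cc1>>CC(=O)c1ccc([CH:2]=[CH2:1])cc1.C[S:4][OH:6]`

One class holds both reactions shown: taken from left to right as drawn, either one is a sulfoxide syn elimination.

The single change between the two structures is the group on C2: a formyl group in the formyl member, a 4-acetylphenyl group in the 4-acetylphenyl member. On the left-hand side of each reaction stands one molecule, a methyl sulfoxide in which S4 carries O6 and is joined through C1 to C2, and C2 carries H2 and the varied group. On the right-hand side stand two molecules. One, in both reactions, is methanesulfenic acid, with the former H2 on O6 and O6 on S4. The other is the alkene that holds C1, C2 and the varied group. In both reactions the H2-O6 bond forms, the H2-C2 bond breaks, the C1-S4 bond breaks, S4-O6 drops to a single bond, and C2-C1 rises to a double bond. The varied group sits directly on C2, an atom whose bonds change, on the left-hand side and on the right-hand side alike. In the formyl member its carbonyl carbon is the atom bonded to C2. In the 4-acetylphenyl member a ring carbon is bonded to C2, and the acetyl group stands at the para position of that ring, on no atom whose bonds change.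

A reaction energy is, for both members, the difference between the separate, relaxed molecules of the two sides, left-hand side subtracted from right-hand side; reactants and products keep the structures optimised at B3LYP-D3(BJ)/def2-SVP, where their harmonic frequencies are computed as well; which member has the lower, that is the more negative, reaction energy is said only for differences above 1.0 kcal/mol; only the kind of energy changes; level and medium stay B3LYP-D3(BJ)/def2-SVP and the gas phase; free energy is meant at 298.15 K, with each molecule as an ideal gas at 1 atm; one molecule ends as two in both reactions: translation and rotation are gained at the cost of vibration, a gain of entropy that the free energy counts and the electronic energy does not.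

In electronic energy, 11.4 kcal/mol is computed as the reaction energy of the formyl member, 10.9 kcal/mol as that of the 4-acetylphenyl member; neither is named as the lower, since 0.5 kcal/mol is too close to call.

The formyl member has a reaction energy of -3.1 kcal/mol in free energy, the 4-acetylphenyl member one of -4.6 kcal/mol, so that the 4-acetylphenyl member lies 1.5 kcal/mol lower.

Subtracting the formyl member's reaction energy from the 4-acetylphenyl member's gives the energy of a formal exchange: the 4-acetylphenyl member's reaction forwards, the formyl member's backwards.

On going from electronic energy to free energy the reaction energy of the formyl member shifts by -14.5 kcal/mol, the one of the 4-acetylphenyl member by -15.5 kcal/mol; the difference reads -0.5 kcal/mol in electronic energy and -1.5 kcal/mol in free energy and so changes by 1.0 kcal/mol.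

For this class the count runs over 80 pairs, which draw on 76 reactions: 0.8 kcal/mol is the median size of a difference's change, 15.6 kcal/mol that of a reaction energy's shift; in eight pairs out of ten the change is 1.4 kcal/mol or less; ranking is possible in electronic energy for 46 pairs: in free energy the ranking comes out the same in 36, opposite in none, too close to call in 10; the pairs counted for the class include this pair.

For a pair of the class that was not counted, the difference in electronic energy serves as the estimate in free energy, to within 1.4 kcal/mol eight times out of ten; of the 46 ranked pairs the ranking survives in 36; single reaction energies are shifted at least twice as much, 15.6 kcal/mol against 0.8 kcal/mol in the median; the accuracy of the harmonic treatment is not what these counts test.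

For this pair the rule is off by 1.0 kcal/mol, a miss within the 1.4 kcal/mol that covers eight pairs in ten; in electronic energy no lower member can be named, while in free energy the 4-acetylphenyl member lies lower.

How often such an estimate holds was counted on some computed cases of the class; for further cases it may hold less often.

The electronic reaction energies are better taken from ωB97M-V/def2-TZVP, which on the same geometries gives +17.4 kcal/mol for the formyl member and +18.3 kcal/mol for the 4-acetylphenyl member. In free energy, by the same corrections as above, they become +2.9 kcal/mol for the formyl member and +2.8 kcal/mol for the 4-acetylphenyl member, so there the two reaction energies are too close to rank. In free energy each step is therefore uphill, not downhill.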